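Which bonds change in the step `C[C:5]1(C)[CH2:7][N:2](c2cccc(Cl)c2)[C:1]1=O>>C[C:5](C)=[CH2:7].O=[C:1]=[N:2]c1cccc(Cl)c1`, how far has each come at the transition state, and how high is the barrier?

C5-C1 and C7-N2 have to break, and no atom pair that is unbonded in the reactant becomes bonded. C5-C7 rises to a double bond, and N2-C1 rises to a double bond. The step drawn here, read from left to right, is a [2+2] cycloreversion of a beta-lactam to an alkene and an isocyanate. The reactant holds a four-membered ring. Going round it, C1 bears the carbonyl oxygen, C5 bears two methyl groups, C7 is a methylene carbon, and N2 bears an aryl ring with chlorine at the meta position. C5 and C7 leave as the alkene `C=C(C)C`, and C1 and N2 leave as the isocyanate `O=[C:1]=[N:2]c1cccc(Cl)c1`, which keeps the aryl ring on N2.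

Four matters are open. Does the ring open in a single stage or through an intermediate? Which of the two breaking bonds has come further at the saddle point? Where does charge go as the ring opens? How much energy does the step cost? For the answers, the bond orders are of Wiberg's kind, in the IAO basis and the charges are IAO charges, at B3LYP-D3(BJ)/def2-SVP.

On the first matter, the path has a single stage. The optimised ring starts with a C5-C1 distance of 1.55 Å at the reactant end of the path and a C7-N2 distance of 1.47 Å. The saddle point has lengths of 1.90 Å for C5-C1 and 2.25 Å for C7-N2 at the transition state.

Now the two breaking bonds can be compared. The bond order of C7-N2 at the transition state, 0.20, is smaller than that of C5-C1, 0.44. C7-N2 stands at 79% of its change in bond order at the transition state, and C5-C1 stands at 51% of its change in bond order. Along the reaction coordinate, along the path C5-C1 lags behind C7-N2, with a synchronicity of 0.78 at the transition state. The two bonds that end up double show a C5-C7 bond order of 1.36 at the transition state and an N2-C1 bond order of 1.49. On the position of the saddle point, this is a late transition state, and on average the two breaking bonds stand at 65% of their change in bond order at the transition state.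

The charges come next, taken atom by atom at the two points of the path. The nitrogen atom N2 carries -0.16 e on N2 at the reactant end of the path and -0.40 e on N2 at the transition state. Its former partner C7 carries -0.14 e on C7 at the reactant end of the path and -0.08 e on C7 at the transition state.

The energy remains. Here energies are given in electronic energy at ωB97M-V/def2-TZVP//B3LYP-D3(BJ)/def2-SVP in the gas phase and a barrier is counted from the minimum at the reactant end of the path, unless something else is named. The climb to the saddle point comes out as a barrier of 60.3 kcal/mol in electronic energy above the minimum at the reactant end of the path at ωB97M-V/def2-TZVP//B3LYP-D3(BJ)/def2-SVP in the gas phase. The step ends with a 15.3 kcal/mol reaction energy in electronic energy between the minima at the two ends of the path at ωB97M-V/def2-TZVP//B3LYP-D3(BJ)/def2-SVP in the gas phase.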